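Bonds to make and break in `[F:6][C:3][F:8].O=[N+]([O-])c1cccc([C:2]#[C:4]c2ccccc2)c1>>O=[N+]([O-])c1cccc([C:2]2=[C:4](c3ccccc3)[C@:3]2([F:6])[F:8])c1`: C3-C2 and C3-C4 form, and nothing breaks outright. C2-C4 is drawn triple on the left and double on the right.

Left side, two molecules. One is difluorocarbene: C3 with F6 and F8 on it and no other neighbour, two bonds in all. The other is a diarylalkyne. C2 and C4 are its alkyne carbons, C2 on the benzene ring with the nitro group, C4 on the plain phenyl ring. The nitro group stands meta to the alkyne on its ring. The two alkyne carbons differ as drawn. C3 has to reach both of them.

Right side, one molecule. Count the atoms: everything from the left is still there, nothing has left and no hydrogen has moved. The product as drawn holds a three-membered ring. Its corners are C2, C3 and C4, and C3 now carries four bonds: to F6, F8, C2 and C4. The double bond C2-C4 lies inside that ring. A cyclopropene, then, with both fluorines on C3. C2 and C4 keep one aryl group each, and each has gone from two neighbours to three.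

Reading forward: one carbon, C3, adds to both ends of one multiple bond, and C3-C2 and C3-C4 form in the same step. The two aryl rings and the nitro group are spectators, with no bond in them changing as drawn. The question for this step: how high is the barrier for C3 to add across C2-C4?

Energies are electronic, at B3LYP-D3(BJ)/def2-SVP; the barrier is counted from the complex of the two partners; each number in a solvent rests on single points at the gas-phase geometries and is set against the gas phase; 0.5 kcal/mol or less counts as about the same.

For this addition the calculation gives a barrier of 5.5 kcal/mol in the gas phase.

In acetonitrile the conductor-like model raises the barrier by 0.1 kcal/mol and SMD lowers it by 0.3 kcal/mol: both count as about the same as in the gas phase.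

In toluene the conductor-like model raises the barrier by 0.1 kcal/mol and SMD lowers it by 0.4 kcal/mol: both count as about the same as in the gas phase.

Acetonitrile and toluene leave the barrier about where the other does, 0.0 kcal/mol apart, both in the conductor-like model.

The charges are IAO charges.

The labelled atoms are the alkyne carbons C2 and C4, the carbene carbon C3 and its fluorines F6 and F8, and at them C3-C2 and C3-C4 form and C2-C4 goes from drawn triple to drawn double.

At the transition state the labelled atoms bear about as much charge, signs aside, as at the reactant end of the path.

Of every 100 steps computed alike whose labelled atoms bear about as much charge, signs aside, at the transition state, acetonitrile in the conductor-like model lowers the barrier in 46, leaves it about the same in 36 and raises it in 18: this step is one of the 36 with about the same barrier; in SMD acetonitrile leaves this step's barrier about the same.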